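Two cyano groups and a methoxymethyl group are the substituents of the bicyclic reactant in `COC[C:6]1=[CH:8][C@H:1]2[CH2:5][CH2:2][C@@H:4]1[C:9](C#N)=[C:10]2C#N>>COC[c:6]1[cH:8][cH:1][c:10](C#N)[c:9](C#N)[cH:4]1.[CH2:5]=[CH2:2]`: the cyano groups sit on C9 and C10, and the methoxymethyl group sits on C6. The skeleton consists of two bridgehead carbons, C1 and C4, joined by three bridges of two carbons each. One bridge is the saturated pair C5 and C2, two methylene carbons with no substituent. The second bridge is the drawn double bond between C8 and C6, with a hydrogen on C8 and the methoxymethyl group on C6. The third is the drawn double bond between C10 and C9, each of whose carbons bears a cyano group. Any two bridges, with the bridgeheads, make up a six-membered ring. Each bridgehead carries one hydrogen; C1 is bonded to C8 and C10, and C4 to C6 and C9. Every substituent therefore stands on a carbon directly bonded to a bridgehead.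

The product side says what has to happen. The saturated bridge leaves as ethylene, `[CH2:5]=[CH2:2]`: C1-C5 breaks, C4-C2 breaks, and C2-C5 rises to a double bond. What remains is the six-membered ring of C1, C8, C6, C4, C9 and C10, the ring of `COC[c:6]1[cH:8][cH:1][c:10](C#N)[c:9](C#N)[cH:4]1`. The two cyano groups end up on neighbouring ring carbons, and C4 stands between the methoxymethyl-bearing C6 and the cyano-bearing C9. One molecule goes to two, and no bond appears between atoms that were apart in the reactant. Neither the cyano groups nor the methoxymethyl group takes part in any bond that changes.

No structure was relaxed in a solvent: each number there rests on single points at the gas-phase geometries and is set against the gas phase; energies are electronic, at B3LYP-D3(BJ)/def2-SVP, the barrier counted from the minimum at the reactant end of the path; 0.5 kcal/mol or less counts as about the same. The calculation gives this step a barrier of 31.4 kcal/mol in the gas phase. Acetonitrile lowers the barrier by 1.2 kcal/mol in the conductor-like model and lowers it by 0.6 kcal/mol in SMD. Toluene lowers the barrier by 0.6 kcal/mol in the conductor-like model and raises it by 0.1 kcal/mol in SMD: the second counts as about the same as in the gas phase. Of the two solvents in the conductor-like model, acetonitrile gives the lower barrier, by 0.6 kcal/mol. Charges are IAO charges. The labelled atoms are the ring carbons as drawn, namely the bridgeheads C1 and C4, the methylene carbons C2 and C5, and the bridge carbons C6, C8, C9 and C10; at them C1-C5 and C4-C2 break, C2-C5 rises to a double bond, C1-C8, C1-C10, C6-C4 and C4-C9 gain double-bond character, and C8-C6 and C9-C10, drawn double in the reactant, become ring bonds of the product. The labelled atoms bear about as much charge, whatever its sign, at the transition state as at the reactant end of the path. Of every 100 steps computed alike whose labelled atoms bear about as much charge, signs aside, at the transition state, acetonitrile in the conductor-like model lowers the barrier in 46, leaves it about the same in 36 and raises it in 18: this step is one of the 46 with the lower barrier; in SMD acetonitrile lowers this step's barrier.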